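The question is which bonds change when this six-membered ring meets this alkyne, in which order they change, and where on the path the barrier lies.

The reactant end of the path holds the two molecules of `FC(F)(F)O[c:6]1nc[cH:1][n:7][n:3]1.CC(C)[C:9]#[CH:8]>>CC(C)[c:9]1[cH:1]cn[c:6](OC(F)(F)F)[cH:8]1.[N:7]#[N:3]`. The first reactant is a six-membered ring with three nitrogen atoms. In it, C6 carries the trifluoromethoxy group and is bonded to N3; N3 is bonded to N7, and N7 is bonded to C1, which carries a hydrogen. Going round the ring from C6, one way passes N3 and N7 to reach C1, and the other way passes the remaining nitrogen and the remaining carbon. In the alkyne, C9 carries the isopropyl group and C8 carries the terminal hydrogen. Two bonds must form, C6-C8 and C1-C9, and two must break, C6-N3 and N7-C1. N3 and N7 leave as dinitrogen. The other product is a new six-membered ring with one nitrogen atom.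

The step drawn here, read from left to right, is a Diels-Alder reaction of a triazine or pyridazine with an alkyne in which dinitrogen leaves in the same kinetic step. From the saddle point the path followed at this level leads down to the aromatic ring and dinitrogen and passes the bicyclic adduct's geometry without stopping at a minimum.

Two conventions come next. Throughout, bond orders are Wiberg bond orders in the IAO basis and charges are IAO charges. The setting, unless another is named: electronic energy, B3LYP-D3(BJ)/def2-SVP, the gas phase, with a barrier measured from the complex of the two partners.

The path can now be followed from the reactant end. Where does the transition state lie? The transition state comes at 14% of the stretch of the path in which the bonds change. At that saddle point the bonds to look at are the two new bonds, C6-C8 and C1-C9, and the two ring bonds, C6-N3 and N7-C1. The point at 14% of the stretch of the path in which the bonds change has an electronic energy at B3LYP-D3(BJ)/def2-SVP in the gas phase of 27.2 kcal/mol above the complex of the two partners, with 2.12 Å for C6-C8 (bond order 0.36), 2.20 Å for C1-C9 (0.32), 1.38 Å for C6-N3 (1.19), 1.38 Å for N7-C1 (1.26). The climb to this saddle point comes out as a barrier of 27.2 kcal/mol above the complex of the two partners, in electronic energy at B3LYP-D3(BJ)/def2-SVP in the gas phase. Beside it stands a barrier of 28.6 kcal/mol above the complex of the two partners, in electronic energy at ωB97M-V/def2-TZVP//B3LYP-D3(BJ)/def2-SVP in the gas phase.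

How far have the four bonds moved at the transition state? At the transition state the four forming and breaking bonds stand, on average, at 20% of their change in bond order; under 40% counts as early and over 60% as late, so it is early; the per cent of the stretch measures something else, the place on the way. And how do the two breaking bonds compare there? At the transition state, N7-C1 and C6-N3 are about equally far along.

Do the four bonds change together or one after the other? Along the path C6-C8 and C1-C9 change together, and along the path N7-C1 and C6-N3 change together. And how does each new bond stand against a ring bond? Along the path C6-C8 changes before C6-N3, and along the path N7-C1 lags behind C1-C9. For the new bonds, C6-C8 reaches half of its change at 24% of the stretch of the path in which the bonds change, and C1-C9 reaches half of its change at 26% of that stretch. For the ring bonds, C6-N3 reaches half of its change at 71% of that stretch, and N7-C1 reaches half of its change at 71% of that stretch. The path runs in two stages through a single transition state, with no minimum between them.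

C6 and C1 are the ring carbons that take up C8 and C9. The bonds to read at the next point are C6-N3 and N7-C1. The point at 75% of the stretch of the path in which the bonds change has an electronic energy at B3LYP-D3(BJ)/def2-SVP in the gas phase of 22.5 kcal/mol below the complex of the two partners, with 1.47 Å for C6-C8 (bond order 1.08), 1.48 Å for C1-C9 (1.08), 1.76 Å for C6-N3 (0.59), 1.76 Å for N7-C1 (0.62). The path goes on beyond the point at 75% of that stretch: the energy there is still 73.8 kcal/mol above the minimum at the product end of the path. The calculation gives a reaction energy that comes to -96.3 kcal/mol between the minima at the two ends of the path, in electronic energy at B3LYP-D3(BJ)/def2-SVP in the gas phase.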